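When `CC[C:4]#[N+:8][N-:5]C` meets `C[Si](C)(C)[C:9]#[CH:2]`, which alkyne carbon ends up bonded to N5?

Read the labels. In the nitrogen-containing molecule, C4 carries the ethyl group and is drawn triply bonded to N8. N8 has the formal plus charge, and N5 has the formal minus charge and the methyl group. In the alkyne, C9 carries the trimethylsilyl group, C2 carries a hydrogen, and C2-C9 is the triple bond. The two ends of the three-atom unit, C4 and N5, each pick up one alkyne carbon, and a five-membered ring closes with N8 in it. There are two ways to pair these atoms off, and two bonds form in each. Note to self: the path names go by C9, the substituted carbon, and by what it ends up bonded to.

The substituted carbon at nitrogen path is `CC[C:4]#[N+:8][N-:5]C.C[Si](C)(C)[C:9]#[CH:2]>>CC[c:4]1[n:8][n:5](C)[c:9]([Si](C)(C)C)[cH:2]1`. Here C4-C2 forms and N5-C9 forms, giving `CC[c:4]1[cH:2][c:9]([Si](C)(C)C)[n:5](C)[n:8]1`, with the trimethylsilyl group on the ring carbon bonded to N5.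

The substituted carbon at carbon path is `CC[C:4]#[N+:8][N-:5]C.C[Si](C)(C)[C:9]#[CH:2]>>CC[c:4]1[n:8][n:5](C)[cH:2][c:9]1[Si](C)(C)C`. Here C4-C9 forms and N5-C2 forms, giving `CC[c:4]1[n:8][n:5](C)[cH:2][c:9]1[Si](C)(C)C`, with the trimethylsilyl group on the ring carbon bonded to C4.

Same starting pair, same ring size in the products; only the pairing differs. What is open? How high is the barrier on each path? Do the two barriers lie far enough apart to name one path? How evenly have the new bonds come along at each transition state, and where do the charges differ?

Follow each path to its saddle point. A word on terms: by bond order is meant the Wiberg bond order in the IAO basis, by charge the IAO charge, at B3LYP-D3(BJ)/def2-SVP. How far along are the two saddle points? The transition state is early in both paths, and the two paths are about the same in the mean share of their change in bond order that the two forming bonds have made and the charge on C4, all at the transition state. The rest of these notes goes to what differs.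

Next, the heights. Unless something else is named, an energy here is an electronic energy at ωB97M-V/def2-TZVP on geometries from B3LYP-D3(BJ)/def2-SVP in the gas phase and a barrier is counted from the separated molecules. On these terms, the barrier in electronic energy above the separated molecules at ωB97M-V/def2-TZVP//B3LYP-D3(BJ)/def2-SVP in the gas phase on the substituted carbon at carbon path, 5.9 kcal/mol, and that on the substituted carbon at nitrogen path, 5.6 kcal/mol, are about the same. Set as a gap, the barrier in electronic energy above the separated molecules at ωB97M-V/def2-TZVP//B3LYP-D3(BJ)/def2-SVP in the gas phase of the substituted carbon at nitrogen path and that of the substituted carbon at carbon path lie 0.3 kcal/mol apart, which counts as about the same. As for naming one path, the substituted carbon at nitrogen path and the substituted carbon at carbon path lie too close to name a winner.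

What sets the two saddle points apart? Take the balance of the forming bonds. The synchronicity at the transition state of the substituted carbon at nitrogen path, 0.76, is smaller than that at the transition state of the substituted carbon at carbon path, 0.92. Bond by bond, N5-C2 and C4-C9 are about equally far along at the transition state of the substituted carbon at carbon path.

Then the charges on the atoms that pair up. Start with N5, the atom that picks up an alkyne carbon on both paths: the charge on N5 at the transition state of the substituted carbon at carbon path, -0.21 e, is more positive than that at the transition state of the substituted carbon at nitrogen path, -0.24 e. Now the alkyne carbons, C2 and C9 in turn. One saddle point shows a charge of -0.21 e on C2 at the transition state of the substituted carbon at nitrogen path and a charge of -0.31 e on C9. The rival one shows a charge of -0.18 e on C2 at the transition state of the substituted carbon at carbon path and a charge of -0.37 e on C9.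

Now the product side of the two paths: the reaction energy in electronic energy between the separate, relaxed molecules of the two sides at ωB97M-V/def2-TZVP//B3LYP-D3(BJ)/def2-SVP in the gas phase on the substituted carbon at nitrogen path, -106.7 kcal/mol, is higher than that on the substituted carbon at carbon path, -107.8 kcal/mol. Last, the barriers once more, from the geometry calculation: the barrier in electronic energy above the separated molecules at B3LYP-D3(BJ)/def2-SVP in the gas phase on the substituted carbon at carbon path, 2.4 kcal/mol, is higher than that on the substituted carbon at nitrogen path, 0.8 kcal/mol.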